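Question: for the rearrangement `C[C:6]([NH:7][C:9](=O)O)=[C:2]=N>>[H]/N=[C:2]([C:9](=O)O)/[C:6](C)=[N:7]/[H]`, what would one forecast from the drawn structures alone for the barrier, for the two changing bonds at the saddle point and for the position of the transition state, and what does the calculation give?

The forecaster thought at once of a shift of the carboxyl carbon from nitrogen to carbon through a four-membered cyclic arrangement. The forecaster pictured the migrating carbon as partly bound to both of its neighbours at the same moment. The forecaster reasoned that the carbon receiving the group and the migrating carbon would both be electrophilic. It reasoned that the new bond could therefore not form by a simple meeting of a nucleophile with an electrophile. The forecaster argued that the new bond would form only as the old amide-type bond lengthened, with the nitrogen lone pair expected to go into the developing imine. The forecaster judged that the small ring and the crowded bonding at the migrating carbon would cost energy. The forecaster assumed that the product would be stabilised by its conjugation and its new carbon-carbon bond, and it reasoned that this would bring the barrier down somewhat. The forecaster concluded that the transition state should be central, with the forming bond expected to be long, the breaking bond expected to be stretched, and neither expected to dominate.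

Now the structures as drawn. The reactant `C[C:6]([NH:7][C:9](=O)O)=[C:2]=N` carries the carboxyl carbon C9 on N7, and N7 stands on C6, which also bears a methyl group. C6 is doubly bonded to C2, and C2 is doubly bonded to a terminal nitrogen. In the product `[H]/N=[C:2]([C:9](=O)O)/[C:6](C)=[N:7]/[H]`, C9 stands on C2. Between the two pictures C9-N7 breaks and C9-C2 forms. C2-C6 drops to a single bond, and C6-N7 rises to a double bond. The reacting atoms C9, N7, C6 and C2 form a ring of four atoms at the saddle point.

The geometry comes next. The saddle point shows lengths of 1.53 Å for C9-N7 and 2.09 Å for C9-C2 at the transition state. For the electronic side of that picture, a convention is needed: bond orders are Wiberg bond orders in the IAO basis and charges are IAO charges, at B3LYP-D3(BJ)/def2-SVP on the data set's geometries. The calculation gives C9-N7 with a bond order of 0.80 at the transition state and C9-C2 with a bond order of 0.34. On how far each has come: C9-N7 stands at 32% of its change in bond order, and C9-C2 stands at 36% of its change in bond order. For the pair as a whole, on average the two forming and breaking bonds stand at 34% of their change in bond order. In the backbone the calculation gives C2-C6 with a bond order of 1.24 and C6-N7 with a bond order of 1.47. The charges there show C9 with a charge of 0.53 e, C2 with a charge of -0.02 e and N7 with a charge of -0.24 e.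

The energies need a convention too: unless something else is named, an energy here is an electronic energy at B3LYP-D3/TZVP in the gas phase, and a barrier is counted from the reactant as the data set optimised it on its own. The RGD1 data set gives the energies, at B3LYP-D3/TZVP; ours, on the set's geometries, are the bond orders and charges, at B3LYP-D3(BJ)/def2-SVP; the set assigned the saddle point to this reaction with a trained classifier, and it reports no path followed from it at a DFT level. The data set lists this step in the opposite direction: the side told here as the reactant is the one that it lists as the product, and the barrier told here is counted from the data set's own energies of the saddle point and of that side. For the climb the calculation gives a 62.7 kcal/mol barrier in electronic energy at B3LYP-D3/TZVP in the gas phase (above the reactant as the data set optimised it on its own). For the balance of the two sides it gives a reaction energy of -1.3 kcal/mol in electronic energy at B3LYP-D3/TZVP in the gas phase (between the molecules of the two sides, each as the data set optimised it on its own). For the way back it gives a reverse barrier of 64.0 kcal/mol in electronic energy at B3LYP-D3/TZVP in the gas phase (above the product as the data set optimised it on its own).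

The verdicts come item by item. On the breaking bond: the blind forecast of 1.85 Å for C9-N7 at the transition state was 0.32 Å too long. On the forming bond: the forecast of 2.05 Å for C9-C2 was 0.04 Å too short, which counts as a hit. On the position of the saddle point: the blind forecast that the transition state would be central does not hold: this is an early transition state. On the barrier: the blind forecast of 35.0 kcal/mol for the barrier in electronic energy at B3LYP-D3/TZVP in the gas phase (above the reactant as the data set optimised it on its own) was 27.7 kcal/mol too low.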